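Two small molecules meet here: `N=[CH2:7]` and `[H]/N=[C:5](/C)[NH2:3]`. C7 carries two hydrogens, one of them H7, and is double-bonded to a nitrogen. C5 carries a methyl group, the amino group N3 and its own double bond to nitrogen. The products are `[H]/N=[CH:5]\C` and `[H]/N=[CH:7]/[NH2:3]`, so the two carbons swap substituents. C5-H7 forms and N3-C7 forms. C7-H7 breaks and C5-N3 breaks. The four reacting atoms make a four-membered ring at the saddle point.

What would one expect from the drawings alone? The forecaster reasoned that an exchange around a four-atom ring should be costly, with poor overlap and a hydrogen that would have to bridge two carbons. It thought that the amino group would be reluctant to leave C5, where it was thought to share electrons with the neighbouring double bond. The forecaster judged that the methyl group would make C5 a poorer taker of H7. On the geometry, the forecaster argued that the loosening of C5-N3 should run ahead of the hydrogen delivery, because that stretching was thought to make C5 ready to accept H7. It therefore expected C5-H7 to be still long and C5-N3 to be strongly stretched, the further along of the two.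

The RGD1 data set gives the saddle point and the energies: electronic energies at B3LYP-D3/TZVP in the gas phase, each side as the set optimised it, each molecule on its own. Ours, on the set's geometries, are the bond orders (Wiberg, IAO basis) and the IAO charges, at B3LYP-D3(BJ)/def2-SVP. The set assigned the saddle point to this reaction with a trained classifier, and it reports no path followed from it at a DFT level.

How do the four bonds look at the saddle point? The ring shows lengths of 1.48 Å for C5-H7 and 1.51 Å for N3-C7 and 1.42 Å for C7-H7 and 1.63 Å for C5-N3 at the transition state. On the forming bond to hydrogen: the forecast of 1.45 Å for C5-H7 came out 0.03 Å too short, which counts as a hit. On the breaking bond to the amino nitrogen: the forecast of 1.95 Å for C5-N3 came out 0.32 Å too long.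

How far has each bond come? On the two bonds at C5: C5-H7 has made 39% of its change in bond order, and C5-N3 has made 40% of its change in bond order. On how these two compare: the blind forecast that C5-N3 would be further along than C5-H7 at the transition state does not hold: C5-N3 and C5-H7 are about equally far along at the transition state. The other forming bond is a different matter, because the bond order of N3-C7 at the transition state, 0.86, is larger than that of C5-H7, 0.36. In shares of change, N3-C7 has made 73% of its change in bond order at the transition state, and N3-C7 is further along than C5-N3 at the transition state. For the bond that gives up the hydrogen, C7-H7 has made 53% of its change in bond order at the transition state. Over the whole ring, on average the four forming and breaking bonds stand at 51% of their change in bond order, and the saddle point is central.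

How high is the hill? The calculation gives a barrier above the separate reactants that comes to 72.8 kcal/mol. On that height: the blind forecast of 44.0 kcal/mol for the barrier came out 28.8 kcal/mol too low. For the balance of the two sides the calculation gives a 0.0 kcal/mol reaction energy. For the way back it gives a 72.9 kcal/mol reverse barrier above the separate products.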